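I start with the drawing: `COC(=O)C[N+:2](=[CH2:8])[O-:6].C/[CH:4]=[CH:7]\CC#N>>COC(=O)C[N:2]1[CH2:8][C@H:7](CC#N)[C@H:4](C)[O:6]1`. C8 is a bare methylene end on N2. N2 also carries O6 and a carbon arm that ends in the methyl ester group. On the alkene, C4 bears a methyl group. C7 bears a methylene that leads to the cyano group. C8-C7 forms and O6-C4 forms. C7-C4 drops to a single bond, and C8-N2 drops to a single bond. That closes a ring of five atoms: N2, C8, C7, C4 and O6. The step drawn here, read from left to right, is a 1,3-dipolar cycloaddition of a nitrone to an alkene.

Now the height of the climb. From the structures one would expect both partners to be unactivated. The forecaster reasoned that the nitrone carbon is bare and that the alkene has only alkyl groups. It reasoned that a methylene insulates the cyano group. The two substituted alkene carbons were expected to add somewhat to the barrier.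

Then the energy of the whole step. The forecaster reasoned that a carbon-carbon pi bond and the nitrone pi system become two sigma bonds in a five-membered ring. It concluded that the step should be clearly exothermic. Alkyl substitution on the alkene was thought to trim the gain.

I need numbers now. Unless something else is named, an energy here is an electronic energy at ωB97M-V/def2-TZVP on geometries from B3LYP-D3(BJ)/def2-SVP in the gas phase and a barrier is counted from the separated molecules. The bare climb in the calculation comes to a 9.9 kcal/mol barrier at ωB97M-V/def2-TZVP//B3LYP-D3(BJ)/def2-SVP in the gas phase, in electronic energy, above the separated molecules. The blind forecast of 14.0 kcal/mol for the barrier in electronic energy above the separated molecules at ωB97M-V/def2-TZVP//B3LYP-D3(BJ)/def2-SVP in the gas phase lies 4.1 kcal/mol over the calculated value.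

I go through the kinds of energy one at a time. Adding zero-point energy gives an 11.6 kcal/mol barrier at ωB97M-V/def2-TZVP//B3LYP-D3(BJ)/def2-SVP in the gas phase, in electronic energy with zero-point energy, above the separated molecules. Enthalpy brings a 10.9 kcal/mol barrier at ωB97M-V/def2-TZVP//B3LYP-D3(BJ)/def2-SVP in the gas phase, in enthalpy, above the separated molecules. Free energy brings a 25.2 kcal/mol barrier at ωB97M-V/def2-TZVP//B3LYP-D3(BJ)/def2-SVP in the gas phase, in free energy (harmonic, 1 atm), above the separated molecules. Treating the low modes after Grimme gives a 25.7 kcal/mol barrier at ωB97M-V/def2-TZVP//B3LYP-D3(BJ)/def2-SVP in the gas phase, in free energy (low modes after Grimme, 1 atm), above the separated molecules.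

One choice remains. The standard state of a free energy for a dissolved species is the fixed concentration at which every species is taken to stand. Changing to that reference gives a 23.3 kcal/mol barrier at ωB97M-V/def2-TZVP//B3LYP-D3(BJ)/def2-SVP in the gas phase, in free energy (harmonic, 1 M), above the separated molecules. With the Grimme treatment, I arrive at a 23.8 kcal/mol barrier at ωB97M-V/def2-TZVP//B3LYP-D3(BJ)/def2-SVP in the gas phase, in free energy (low modes after Grimme, 1 M), above the separated molecules.

Now I follow the step to its end. The path ends with a reaction energy of -34.1 kcal/mol at ωB97M-V/def2-TZVP//B3LYP-D3(BJ)/def2-SVP in the gas phase, in electronic energy, between the minima at the two ends of the path. The geometry method records a reaction energy of -28.2 kcal/mol at B3LYP-D3(BJ)/def2-SVP in the gas phase, in electronic energy, between the minima at the two ends of the path. The separated molecules show a reaction energy of -39.5 kcal/mol at ωB97M-V/def2-TZVP//B3LYP-D3(BJ)/def2-SVP in the gas phase, in electronic energy, between the separate, relaxed molecules of the two sides. The blind forecast of -25.0 kcal/mol for the reaction energy in electronic energy between the separate, relaxed molecules of the two sides at ωB97M-V/def2-TZVP//B3LYP-D3(BJ)/def2-SVP in the gas phase lies 14.5 kcal/mol over the calculated value.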